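`C[C:3]1=[C:7](F)[CH2:5][S:1](=O)(=O)[CH2:6]1>>C[C:3]([C:7](F)=[CH2:5])=[CH2:6].O=[S:1]=O`

`CC(C)C[C:7]1=[C:3](C)[CH2:6][S:1](=O)(=O)[CH2:5]1>>CC(C)C[C:7]([C:3](C)=[CH2:6])=[CH2:5].O=[S:1]=O`

The two reactions shown share their class: either one, taken from left to right as drawn, is a cheletropic loss of sulfur dioxide from a 3-sulfolene to a diene.

The single change between the two structures is the group on C7: a fluorine atom in the fluoro member, an isobutyl group in the isobutyl member. The left-hand side of each reaction is one molecule, a five-membered ring of four carbon atoms and one sulfur atom, with two oxygen atoms on the sulfur and one carbon-carbon double bond in the ring. In that ring C3, which carries a methyl group, is double-bonded to C7, and the methylene carbons C5 and C6 link this pair to S1. The right-hand side is two molecules: sulfur dioxide, which holds S1, and an open-chain diene. The bonds C5-S1 and C6-S1 are gone on the right-hand side. C5-C7 rises to a double bond, C3-C6 rises to a double bond, and C7-C3 drops to a single bond. On both sides the changed group stands on C7, itself an atom whose bonds change: in the ring it is a carbon of the double bond, and in the diene an inner carbon. C7 is bonded to C5, one of the two carbons that lose sulfur; the other, C6, lies two bonds from C7, across C3.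

Reactants and products keep the structures optimised at B3LYP-D3(BJ)/def2-SVP, at whichever level their energy is computed; the reaction energies compared are electronic ones, for the gas phase; a reaction energy is, for both members, the difference between the separate, relaxed molecules of the two sides, left-hand side subtracted from right-hand side; which member has the lower, that is the more negative, reaction energy is said only for differences above 1.0 kcal/mol.

Taken at M06-2X/def2-TZVP, the reaction energy is 14.3 kcal/mol in the fluoro member's case and 19.4 kcal/mol in the isobutyl member's; the fluoro member's reaction energy is the lower of the two, by 5.1 kcal/mol.

At ωB97M-V/def2-TZVP the reaction energy of the fluoro member is 15.1 kcal/mol and that of the isobutyl member 20.1 kcal/mol; the difference comes to 5.0 kcal/mol, and the lower value belongs to the fluoro member.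

Subtracting the fluoro member's reaction energy from the isobutyl member's gives the energy of a formal exchange: the isobutyl member's reaction forwards, the fluoro member's backwards.

Putting ωB97M-V/def2-TZVP in place of M06-2X/def2-TZVP shifts the fluoro member's reaction energy by +0.8 kcal/mol and the isobutyl member's by +0.7 kcal/mol; with its sign, the difference is +5.1 kcal/mol before and +5.0 kcal/mol after the change, 0.1 kcal/mol apart.

From 293 reactions of this class 397 pairs were formed and counted: this change of level shifts a reaction energy by 0.9 kcal/mol and the difference within a pair by 0.2 kcal/mol, median sizes; in eight pairs out of ten the difference changes by at most 0.5 kcal/mol; of 300 pairs with a lower member at M06-2X/def2-TZVP, that member is still the lower at ωB97M-V/def2-TZVP in 285, the other one in none, and the call is too close in 15; this pair is part of that count.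

For a pair of the class that was not counted, take the difference at ωB97M-V/def2-TZVP to be its value at M06-2X/def2-TZVP: within 0.5 kcal/mol of that value eight times out of ten; of the 300 ranked pairs the ranking survives in 285; single reaction energies are shifted at least twice as much, 0.9 kcal/mol against 0.2 kcal/mol in the median; the accuracy of either level is not what these counts test.

The rule, applied to this pair, misses by 0.1 kcal/mol, within the 0.5 kcal/mol allowed; and the fluoro member keeps the lower reaction energy from M06-2X/def2-TZVP to ωB97M-V/def2-TZVP.

How often such an estimate holds was counted on some computed cases of the class; for further cases it may hold less often.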